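The case discussed here is `C[N-:2][N+:1]#[C:7]C(F)(F)F.N#CC[CH:3]=[CH2:4]>>C[N:2]1[N:1]=[C:7](C(F)(F)F)[C@H:3](CC#N)[CH2:4]1`, and its drawing places the groups: a trifluoromethyl group sits on C7, a methyl group on N2 and a cyanomethyl group on C3, while C4 is a bare methylene end. In `C[N-:2][N+:1]#[C:7]C(F)(F)F`, a nitrile imine, the three atoms N2, N1 and C7 form a chain. The drawing gives N2 a formal negative charge and N1 a formal positive charge, and a triple bond joins N1 to C7. N1 carries no substituent of its own. In `[CH2:4]=[CH:3]CC#N` a double bond joins C3 and C4 at the end of the carbon chain, and the cyano group stands one methylene away from C3, outside the atoms that react.

The two ends of the three-atom chain meet the two ends of the alkene, and two bonds form: C7-C3 and N2-C4. C3-C4 drops to a single bond. C7-N1, triple as drawn on the left, is a double bond on the right. Read round the product `C[N:2]1[CH2:4][C@@H:3](CC#N)[C:7](C(F)(F)F)=[N:1]1`, the atoms N2, N1, C7, C3 and C4 close a five-membered ring. That ring keeps the methyl group on N2, the trifluoromethyl group on C7 and the cyanomethyl group on C3, so the two carbon substituents stand on neighbouring ring atoms. C4 is the ring's methylene, joined to N2. C3 bears four different groups in the product and is drawn as a stereocentre. At the saddle point the reacting atoms form a ring of five atoms.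

Energies are electronic, at B3LYP-D3(BJ)/def2-SVP; the barrier is counted from the complex of the two partners; each number in a solvent rests on single points at the gas-phase geometries and is set against the gas phase; 0.5 kcal/mol or less counts as about the same. The calculation finds a barrier of 7.7 kcal/mol in the gas phase for this step. In the conductor-like model acetonitrile raises the barrier by 0.8 kcal/mol and toluene raises it by 0.5 kcal/mol: the second counts as about the same as in the gas phase. In SMD acetonitrile raises the barrier by 1.0 kcal/mol and toluene raises it by 0.7 kcal/mol. For each solvent the two continuum models, the conductor-like one and SMD, give barriers within 0.5 kcal/mol of each other. By charge is meant the IAO charge. The labelled atoms are N1, N2 and C7 of the three-atom chain and C3 and C4 of the alkene, and the bonds drawn as changing at them are C7-C3 and N2-C4, which form, C3-C4, which drops to a single bond, and C7-N1, triple on the left and double on the right. At the transition state the labelled atoms bear 0.15 e less charge, signs aside, than at the reactant end of the path. Of every 100 steps computed alike whose labelled atoms bear over 0.10 e less charge, signs aside, at the transition state, acetonitrile in the conductor-like model lowers the barrier in 31, leaves it about the same in 36 and raises it in 33: this step is one of the 33 with the higher barrier; in SMD acetonitrile raises this step's barrier.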